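`CC[N+:7](=[CH2:4])[O-:2].CCC[C:9]#[N:6]>>CCC[C:9]1=[N:6][CH2:4][N:7](CC)[O:2]1`

`CC[N+:7](=[CH2:4])[O-:2].c1coc([C:9]#[N:6])n1>>CC[N:7]1[CH2:4][N:6]=[C:9](c2ncco2)[O:2]1`

As drawn, from left to right, either reaction is a 1,3-dipolar cycloaddition of a nitrone to a cyano group.

The nitrone is the same molecule in the propyl member and in the oxazol-2-yl member: the methylene carbon C4 is double-bonded to the positively charged nitrogen N7, which also carries an ethyl group and the negatively charged oxygen O2. The partner in each reaction holds a cyano group, in which C9 is triple-bonded to N6. In both members two bonds form: C4-N6 joins the methylene carbon to the cyano nitrogen, and O2-C9 joins the nitrone oxygen to the cyano carbon. No bond breaks as drawn; C4-N7 drops to a single bond and N6-C9 drops to a double bond. The one group that is changed is the substituent on C9, an atom that gains a bond: an open chain of three carbons in the propyl member, and in the oxazol-2-yl member a ring of five atoms, attached through its carbon between the ring oxygen and the ring nitrogen. Each product contains a new ring of five atoms, running O2, N7, C4, N6, C9, with the ethyl group on N7 and the changed group on C9.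

The energies at both levels rest on the geometries optimised at B3LYP-D3(BJ)/def2-SVP; a gap is called only where it is larger than 1.0 kcal/mol; a barrier means, for both members, the height above the separated molecules; the numbers compared are electronic energies in the gas phase. At B3LYP-D3(BJ)/def2-SVP the barrier is 10.6 kcal/mol for the propyl member and 7.6 kcal/mol for the oxazol-2-yl member: the two lie 3.0 kcal/mol apart, and the oxazol-2-yl member has the lower barrier. The barriers at B3LYP-D3(BJ)/def2-TZVP are 15.0 kcal/mol for the propyl member and 12.2 kcal/mol for the oxazol-2-yl member; the gap is 2.8 kcal/mol, and the lower barrier is the oxazol-2-yl member's. The propyl member's barrier moves by +4.4 kcal/mol from B3LYP-D3(BJ)/def2-SVP to B3LYP-D3(BJ)/def2-TZVP, the oxazol-2-yl member's by +4.6 kcal/mol; the gap, the oxazol-2-yl member's barrier less the propyl member's, goes from -3.0 kcal/mol to -2.8 kcal/mol: a move of 0.2 kcal/mol. For the 36 pairs counted in this class, which 31 reactions make up, by size, the median move is 4.6 kcal/mol for a barrier and 0.5 kcal/mol for a gap, and eight gaps of ten move by 0.7 kcal/mol or less; 26 of the pairs have a gap that is called at B3LYP-D3(BJ)/def2-SVP: at B3LYP-D3(BJ)/def2-TZVP the order is kept in 21 of these, turned round in none and too close to call in 5; this pair is among those counted. Turning to a further pair of the class, the gap at B3LYP-D3(BJ)/def2-SVP stands for the gap at B3LYP-D3(BJ)/def2-TZVP, give or take 0.7 kcal/mol in eight cases of ten; the barriers themselves move at least twice as far: 4.6 kcal/mol in the median against 0.5 kcal/mol; these numbers are on the change of level alone, not on how true either level is. Here the gap moves by 0.2 kcal/mol, which is within the allowance of 0.7 kcal/mol; the oxazol-2-yl member has the lower barrier at B3LYP-D3(BJ)/def2-SVP and at B3LYP-D3(BJ)/def2-TZVP alike: the order holds.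

How often such an estimate holds was counted on some computed cases of the class; for further cases it may hold less often.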